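`C[Si](C)(C)/[CH:5]=[CH:2]/[CH:7]=[CH2:6].N#C[C:1]#[CH:8]>>C[Si](C)(C)[C@H:5]1[CH:2]=[CH:7][CH2:6][C:1](C#N)=[CH:8]1`

`c1csc(/[CH:5]=[CH:2]/[CH:7]=[CH2:6])c1.N#C[C:1]#[CH:8]>>N#C[C:1]1=[CH:8][C@@H:5](c2cccs2)[CH:2]=[CH:7][CH2:6]1`

Taken from left to right as drawn, each of the two reactions is a Diels-Alder reaction with an alkyne as the dienophile.

The single change: the trimethylsilyl member carries a trimethylsilyl group on C5, and the 2-thienyl member carries a 2-thienyl group there. Each left-hand side holds two molecules. One is the open four-carbon chain C5, C2, C7, C6, with double bonds C2-C5 and C6-C7, the varied group at the C5 end and a methylene end at C6. The other, the same in both members, is the alkyne C1-C8, with a cyano group on C1 and a hydrogen on C8. Each right-hand side holds one molecule, a six-membered ring of C5, C2, C7, C6, C1 and C8. In both members, C6-C1 and C5-C8 form. C2-C5 and C6-C7 each drop to a single bond, C7-C2 rises to a double bond, and C1-C8, triple on the left, stands as a double bond on the right. No pair of atoms bonded on the left-hand side comes apart. The varied group sits directly on C5, an atom whose bonds change: on the left-hand side C5 is a chain end double-bonded to C2, and on the right-hand side it is a ring carbon singly bonded to C2 and C8.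

Both reaction energies are defined alike: the difference between the separate, relaxed molecules of the two sides, with the left-hand side subtracted; two reaction energies within 1.0 kcal/mol of each other are too close to call; otherwise the more negative one is named as the lower; neither the kind of energy nor the medium changes: each number is an electronic reaction energy in the gas phase; at neither level is a structure relaxed again: reactants and products stand as optimised at B3LYP-D3(BJ)/def2-SVP.

The trimethylsilyl member's reaction energy at B3LYP/def2-SVP amounts to -59.8 kcal/mol, the 2-thienyl member's to -52.3 kcal/mol; the two differ by 7.5 kcal/mol, with the trimethylsilyl member the lower.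

Taken at B3LYP-D3(BJ)/def2-SVP, the reaction energy is -69.7 kcal/mol in the trimethylsilyl member's case and -60.5 kcal/mol in the 2-thienyl member's; the two differ by 9.2 kcal/mol, with the trimethylsilyl member the lower.

Run the 2-thienyl member's reaction forwards and the trimethylsilyl member's backwards, on paper: the energy of that exchange is the 2-thienyl member's reaction energy less the trimethylsilyl member's.

On going from B3LYP/def2-SVP to B3LYP-D3(BJ)/def2-SVP the reaction energy of the trimethylsilyl member shifts by -9.9 kcal/mol, the one of the 2-thienyl member by -8.2 kcal/mol; that takes the difference from +7.5 kcal/mol to +9.2 kcal/mol: a change of 1.7 kcal/mol.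

The count for this class covers 112 pairs built from 157 reactions: this change of level shifts a reaction energy by 9.1 kcal/mol and the difference within a pair by 0.3 kcal/mol, median sizes; in eight pairs out of ten the difference changes by at most 0.8 kcal/mol; a lower member can be named at B3LYP/def2-SVP in 89 pairs: at B3LYP-D3(BJ)/def2-SVP the same member is lower in 87, the other in none, and the call is too close in 2; the pairs counted for the class include this pair.

Given a further pair from this class, take the difference at B3LYP-D3(BJ)/def2-SVP to be its value at B3LYP/def2-SVP: within 0.8 kcal/mol of that value eight times out of ten; the ranking is kept in 87 of 89 ranked pairs; for a single reaction energy the median shift is 9.1 kcal/mol: at least twice a difference's 0.3 kcal/mol; agreement between the two settings is counted; the accuracy of either level is a separate matter.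

The rule, applied to this pair, misses by 1.7 kcal/mol, outside the 0.8 kcal/mol allowed; the trimethylsilyl member stays the lower member, at B3LYP/def2-SVP and at B3LYP-D3(BJ)/def2-SVP.

How often such an estimate holds was counted on some computed cases of the class; for further cases it may hold less often.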